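Let us put the step on the board: `CC(=O)N[c:6]1o[cH:8][cH:3][cH:4]1.COC(=O)C[CH:5]=[O:2]>>COC(=O)C[C@H:5]1[C@@H:8]2O[C@@:6](NC(C)=O)([CH:4]=[CH:3]2)[O:2]1`. We start with what sits on the reacting atoms. In the five-membered ring, C6 stands next to the ring oxygen and carries the acetamido group through its nitrogen. C8 stands on the other side of that ring oxygen and carries a hydrogen. C3 and C4 link C8 to C6. In the other molecule, C5 is the aldehyde carbon, double-bonded to O2, and it carries a hydrogen and a methylene group that leads to the methyl ester.

As drawn, from left to right, this step is a hetero-Diels-Alder reaction of a diene with a heterodienophile.

Two bonds form: C8-C5 and C6-O2. C5-O2 drops to a single bond, C8-C3 and C4-C6 drop to single bonds, and C3-C4 rises to a double bond.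

How high should the climb be? From these structures one would expect the acetamido group on C6 to raise the electron density of the ring, most of all at C8. One would pair C8 with the aldehyde carbon C5, which should be electron-poor, and O2 with C6. The forecaster reasoned that this match should lower the barrier against a plain furan and a plain aldehyde. It reasoned that giving up the special stabilization of the furan ring would cost energy, and that engaging a carbonyl in place of an alkene would add to that cost. For the overall balance, the forecaster argued that two pi bonds would be traded for two sigma bonds. It expected the lost ring stabilization and the bicyclic framework to be paid for, and the three heteroatoms on C6 to repay part of that. The forecaster concluded that the product should lie below the reactants.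

Before we write any energy, we fix the convention: unless something else is named, barriers are counted from the separated molecules and given in electronic energy, in the gas phase, at ωB97M-V/def2-TZVP//B3LYP-D3(BJ)/def2-SVP. For this saddle point the calculation finds a 15.7 kcal/mol barrier above the separated molecules, in electronic energy at ωB97M-V/def2-TZVP//B3LYP-D3(BJ)/def2-SVP in the gas phase. The blind forecast of 19.0 kcal/mol for the barrier in electronic energy above the separated molecules at ωB97M-V/def2-TZVP//B3LYP-D3(BJ)/def2-SVP in the gas phase was 3.3 kcal/mol too high.

Now we ask where the count starts. The two partners can also sit together as a complex at the reactant end of the path, and from that minimum we read a 26.1 kcal/mol barrier above the complex of the two partners, in electronic energy at ωB97M-V/def2-TZVP//B3LYP-D3(BJ)/def2-SVP in the gas phase. Let us compare the two zeros directly on the geometry's own footing. Counted from the complex of the two partners the barrier in electronic energy at B3LYP-D3(BJ)/def2-SVP in the gas phase is 14.3 kcal/mol higher than counted from the separated molecules. One caution: in a basis of this size each partner borrows the other's basis functions once the two are close, which lowers the complex and the transition state by a few kcal/mol against the separated molecules (basis-set superposition).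

Next we keep the structures and change the method. On the geometries optimised at B3LYP-D3(BJ)/def2-SVP, the saddle point's and those of the minima on both sides, the barrier in electronic energy above the separated molecules in the gas phase comes to 14.0 kcal/mol at B3LYP-D3(BJ)/def2-SVP, 12.6 kcal/mol at B3LYP-D3(BJ)/6-31G(d), 18.0 kcal/mol at B3LYP-D3(BJ)/def2-TZVP, 10.7 kcal/mol at PBE0-D3(BJ)/def2-SVP and 15.7 kcal/mol at ωB97M-V/def2-TZVP. We take each shift in turn. Going from B3LYP-D3(BJ)/def2-SVP to B3LYP-D3(BJ)/6-31G(d)//B3LYP-D3(BJ)/def2-SVP, in electronic energy in the gas phase, lowers the barrier, counted from the separated molecules, by 1.4 kcal/mol. Going from B3LYP-D3(BJ)/def2-SVP to B3LYP-D3(BJ)/def2-TZVP//B3LYP-D3(BJ)/def2-SVP, in electronic energy in the gas phase, raises the barrier, counted from the separated molecules, by 4.0 kcal/mol. Going from B3LYP-D3(BJ)/def2-SVP to PBE0-D3(BJ)/def2-SVP//B3LYP-D3(BJ)/def2-SVP, in electronic energy in the gas phase, lowers the barrier, counted from the separated molecules, by 3.3 kcal/mol.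

Where does the step lead? The step delivers a -4.3 kcal/mol reaction energy between the separate, relaxed molecules of the two sides, in electronic energy at ωB97M-V/def2-TZVP//B3LYP-D3(BJ)/def2-SVP in the gas phase. The blind forecast of -9.0 kcal/mol for the reaction energy in electronic energy between the separate, relaxed molecules of the two sides at ωB97M-V/def2-TZVP//B3LYP-D3(BJ)/def2-SVP in the gas phase was 4.7 kcal/mol too low. The path shows a 7.7 kcal/mol reaction energy between the minima at the two ends of the path, in electronic energy at ωB97M-V/def2-TZVP//B3LYP-D3(BJ)/def2-SVP in the gas phase. The calculation also has a 16.2 kcal/mol reaction energy between the minima at the two ends of the path, in electronic energy at B3LYP-D3(BJ)/def2-SVP in the gas phase.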